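Question: for the step `CC[C:6](=O)[C@:9]1(C)[CH:2]=[CH:1][CH:8]=[CH:5]1>>CC[C:6](=O)[C@H:2]1[C:9](C)=[CH:5][CH:8]=[CH:1]1`, how far along its path does the saddle point lie, and where does that place the step among the steps of its class?

C6-C2 forms and C6-C9 breaks: these are the two bonds to be made and broken. As drawn, from left to right, this step is a [1,5]-sigmatropic shift of an acyl group around a cyclopentadiene ring.

The reactant is `CC[C:6](=O)[C:9]1(C)[CH:2]=[CH:1][CH:8]=[CH:5]1` and the product is `CC[C:6](=O)[C@@H:2]1[CH:1]=[CH:8][CH:5]=[C:9]1C`. The two are isomers, and each is built on a five-membered carbon ring that holds two double bonds and one saturated carbon. In the reactant the saturated ring carbon is C9. It bears a methyl group and the propanoyl group, and it is not a stereocentre, since only the atom labels tell its two ring branches apart. The propanoyl group is attached through its carbonyl carbon C6, which also carries the oxygen and an ethyl group. The ring neighbours of C9 are C2 and C5, and each of these bears one hydrogen, as do C1 and C8. The ring runs from C9 through C2, C1, C8 and C5 back to C9.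

C2-C1 and C8-C5 are the two double bonds of the reactant, and C1-C8 is the single bond between them. The migrating carbon C6 is handed from C9 to its ring neighbour C2, and it keeps its oxygen and its ethyl group throughout. The methyl group stays on C9.

In the product the saturated ring carbon is C2, which is now a stereocentre as drawn. It bears the propanoyl group and its own hydrogen. C9 has become a doubly bonded ring carbon, and it still bears the methyl group, so the methyl group now stands on an alkene carbon directly next to the carbon that carries the propanoyl group.

The double bonds of the ring shift with the migrating group. C9-C5 rises to a double bond, and C1-C8 rises to a double bond. C2-C1 drops to a single bond, and C8-C5 drops to a single bond. One bond forms, one bond breaks and four ring bonds change their order, which makes six bonds in all that take part in this step.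

A bond's progress is the share made of its change in Wiberg bond order from end to end of the path; the energies, electronic, in the gas phase, at B3LYP-D3(BJ)/def2-SVP, count from the minimum at the reactant end of the path. The barrier comes to 22.7 kcal/mol, the reaction energy to -3.9 kcal/mol. The saddle point in numbers: C6-C2 1.96 Å (bond order 0.39) and C6-C9 1.98 Å (bond order 0.39). The 97 steps of its class, computed alike, have a median of 50% for how far the two forming and breaking bonds have come at the saddle point, and eight of ten lie between 48% and 52%; here it is 50% on the mean: this step lies inside that span. These steps split at their median reaction energy, -1.7 kcal/mol: the half with the lower reaction energies has its saddle points at a median of 49%, the other half at 50%: within a point of each other: in this class the two halves do not part; this step is of the half with the lower reaction energies. From class to class: of the 116 classes computed alike, the third whose median reaction energies are the most downhill (-107.7 kcal/mol to -31.9 kcal/mol) has its classes' saddle points at a median of 27%, the middle third 40%, the third at the uphill end (-6.0 kcal/mol to +37.8 kcal/mol) 51%; this step's class, at -1.7 kcal/mol, is of the last third; for related steps textbooks know this direction, the more downhill the earlier the saddle point, as the Hammond postulate. In this step's class the bonds have come within 2 points of the class's median in eight of ten or more of the steps: so much to allow for on a next step of the class.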